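`Fc1c(F)c(F)c([C:8]#[N+:5][S-:6])c(F)c1F.C[C:7]#[C:9]Br>>C[c:7]1[s:6][n:5][c:8](-c2c(F)c(F)c(F)c(F)c2F)[c:9]1Br`

`Fc1c(F)c(F)c([C:8]#[N+:5][S-:6])c(F)c1F.CS[C:9]#[C:7]C>>CS[c:9]1[c:8](-c2c(F)c(F)c(F)c(F)c2F)[n:5][s:6][c:7]1C`

The two reactions shown share their class: either one, taken from left to right as drawn, is a 1,3-dipolar cycloaddition of a nitrile sulfide to an alkyne.

The single change between the two structures is the group on C9: a bromine atom in the bromo member, and a methylthio group, bonded through its sulfur, in the methylthio member. On the left-hand side of each reaction stand two molecules. One occurs in both members, a pentafluorophenyl nitrile sulfide: a ring carbon of the pentafluorophenyl group is bonded to C8, C8 is triply bonded to N5, and N5 carries S6, with a formal positive charge on N5 and a formal negative charge on S6. The other is an alkyne with a methyl group on C7 and the changed group on C9. On the right-hand side of each reaction stands one molecule, which contains a new five-membered ring. Its ring atoms are S6, N5, C8, C9 and C7, in that order around the ring. For both members, two bonds form: C8-C9 and S6-C7. C8-N5 and C9-C7 are triple bonds on the left-hand side and ring bonds on the right-hand side, their atoms still joined. The formal charges on N5 and S6 are absent from the right-hand side. The changed group stands directly on C9, an atom whose bonds change: at the left on an end of the alkyne, at the right on the ring carbon between C8 and C7.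

One definition serves both members: right-hand side less left-hand side, taken between the separate, relaxed molecules of the two sides; which member has the lower, that is the more negative, reaction energy is said only for differences above 1.0 kcal/mol; the reaction energies compared come from the single level B3LYP-D3(BJ)/def2-SVP, for the gas phase; reactants and products keep the structures optimised at B3LYP-D3(BJ)/def2-SVP, where their harmonic frequencies are computed as well; zero-point correction means adding, for each molecule, the energy that its harmonic vibrations keep at absolute zero.

The bromo member's reaction energy in electronic energy amounts to -83.5 kcal/mol, the methylthio member's to -80.2 kcal/mol, so that the bromo member lies 3.3 kcal/mol lower.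

The bromo member has a reaction energy of -80.1 kcal/mol in the zero-point-corrected energy, the methylthio member one of -76.5 kcal/mol, so that the bromo member lies 3.6 kcal/mol lower.

Run the methylthio member's reaction forwards and the bromo member's backwards, on paper: the energy of that exchange is the methylthio member's reaction energy less the bromo member's.

On going from electronic energy to the zero-point-corrected energy the reaction energy of the bromo member shifts by +3.4 kcal/mol, the one of the methylthio member by +3.7 kcal/mol; the difference reads +3.3 kcal/mol in electronic energy and +3.6 kcal/mol in the zero-point-corrected energy and so changes by 0.3 kcal/mol.

From 325 reactions of this class 434 pairs were formed and counted: a pair's difference changes by a median of 0.1 kcal/mol, against 4.1 kcal/mol for a reaction energy alone, both as sizes; in eight pairs out of ten the change is 0.3 kcal/mol or less; a lower member can be named in electronic energy in 229 pairs: in the zero-point-corrected energy the same member is lower in 218, the other in none, and the call is too close in 11; this pair was itself counted for the class.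

Given a further pair from this class, take the difference as it stands in electronic energy and use that value in the zero-point-corrected energy: eight pairs out of ten stay within 0.3 kcal/mol; the lower member stays the lower in 218 of 229 pairs that can be ranked; a difference changes by 0.1 kcal/mol in the median, a reaction energy on its own shifts by 4.1 kcal/mol: at least twice as much; the accuracy of the harmonic treatment is not what these counts test.

The rule, applied to this pair, misses by 0.3 kcal/mol, within the 0.3 kcal/mol allowed; the bromo member stays the lower member, in electronic energy and in the zero-point-corrected energy.

How often such an estimate holds was counted on some computed cases of the class; for further cases it may hold less often.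

B3LYP-D3(BJ)/def2-SVP puts the electronic reaction energies too high: on the same geometries ωB97M-V/def2-TZVP gives -93.4 kcal/mol for the bromo member and -88.9 kcal/mol for the methylthio member.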